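Both reactions use the dienophile `C=C(Br)C(=O)OC` and a four-carbon diene chain, and in both, two new carbon-carbon bonds close a six-membered ring, drawn here for the methoxy member: `CO[C:1]([CH:2]=[CH2:6])=[CH2:9].COC(=O)[C:4](Br)=[CH2:7]>>COC(=O)[C@:4]1(Br)[CH2:6][CH:2]=[C:1](OC)[CH2:9][CH2:7]1`. The new bonds are C6-C4 and C9-C7 in both members. The one change sits on C1: the methoxy member has the diene `[CH2:6]=[CH:2][C:1](=[CH2:9])OC`, and the methyl member has the diene `[CH2:6]=[CH:2][C:1](=[CH2:9])C`. C1 itself forms neither new bond; it stands next to C9, one of the atoms that does. What does this single exchange do to the barrier? And what does it do to C9-C7, the new bond beside the group, and to C6-C4, at the other end of the diene?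

What follows is electronic energy at ωB97M-V/def2-TZVP on geometries from B3LYP-D3(BJ)/def2-SVP in the gas phase wherever nothing else is named, with each barrier counted from the separated molecules. The methyl member has a barrier of 15.9 kcal/mol in electronic energy above the separated molecules at ωB97M-V/def2-TZVP//B3LYP-D3(BJ)/def2-SVP in the gas phase for the methyl member. The methoxy member has a barrier of 14.9 kcal/mol in electronic energy above the separated molecules at ωB97M-V/def2-TZVP//B3LYP-D3(BJ)/def2-SVP in the gas phase for the methoxy member. Set side by side, the barrier in electronic energy above the separated molecules at ωB97M-V/def2-TZVP//B3LYP-D3(BJ)/def2-SVP in the gas phase of the methoxy member lies 1.1 kcal/mol below that of the methyl member.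

Now the two transition states. Charges are IAO charges and bond orders are Wiberg bond orders in the IAO basis, at B3LYP-D3(BJ)/def2-SVP. Start with C9-C7, the new bond that begins at the atom next to C1. The two members are about the same in the C9-C7 distance, the charge on C6 and the charge on C7, all at the transition state. The other new bond, C6-C4, joins the far end of the diene to the dienophile carbon that bears the bromine and the ester group. How long is it in each member? C6-C4 at the transition state of the methyl member, 2.62 Å, is shorter than that bond at the transition state of the methoxy member, 2.83 Å. Which of the two bonds has come further within each member? In the calculation, C9-C7 is further along than C6-C4 at the transition state of the methyl member, and at the transition state of the methoxy member, C9-C7 is further along than C6-C4. As for the position along the path, the transition state is early in both members.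

Two reacting atoms carry charges that can be set beside each other, C9 and C4. For the atom next to the group, the charge on C9 at the transition state of the methyl member, -0.25 e, is more positive than that at the transition state of the methoxy member, -0.29 e. At the dienophile end, the charge on C4 at the transition state of the methoxy member, -0.18 e, is more negative than that at the transition state of the methyl member, -0.15 e.

Where does the step end? The reaction energy in electronic energy between the separate, relaxed molecules of the two sides at ωB97M-V/def2-TZVP//B3LYP-D3(BJ)/def2-SVP in the gas phase for the methyl member, -51.0 kcal/mol, and that for the methoxy member, -50.9 kcal/mol, are about the same. One further pair of barriers remains, taken on the geometries alone. The barrier in electronic energy above the separated molecules at B3LYP-D3(BJ)/def2-SVP in the gas phase for the methyl member, 8.4 kcal/mol, is higher than that for the methoxy member, 6.3 kcal/mol.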